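`Br[C:7]([CH:3]=[CH2:2])=[CH2:4].CC(=O)/[CH:9]=[CH:8]/Cl`

Bonds to make: C2-C8 forms and C4-C9 forms. They join C2 and C4, the ends of the diene, to C8 and C9, the carbons of the alkene. No bond breaks outright. The others only change order: C3-C7 rises to a double bond, C2-C3 drops to a single bond, C7-C4 drops to a single bond, and C8-C9 drops to a single bond. Whole thing with labels: `Br[C:7]([CH:3]=[CH2:2])=[CH2:4].CC(=O)/[CH:9]=[CH:8]/Cl>>CC(=O)[C@@H:9]1[CH2:4][C:7](Br)=[CH:3][CH2:2][C@H:8]1Cl`.

The diene is `C=CC(=C)Br`, labelled `Br[C:7]([CH:3]=[CH2:2])=[CH2:4]`: an open chain of four carbons, C2, C3, C7, C4, with two double bonds in it. C2 and C4 are its terminal methylene carbons, and C3 and C7 are the inner ones. Its one substituent is a bromine on C7, directly next to the reacting end C4. C3 carries only a hydrogen, so the other reacting end, C2, has an unsubstituted neighbour.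

The alkene is `CC(=O)/C=C/Cl`, labelled `CC(=O)/[CH:9]=[CH:8]/Cl`. Each of its two carbons has one hydrogen and one substituent. C9 bears an acetyl group, attached through the carbonyl carbon, and C8 bears a chlorine. As drawn, the two groups are trans across the double bond. Both substituents therefore sit directly on reacting atoms, whereas the bromine sits one atom away from C4.

The pairing puts the methylene carbon C4 on the acetyl-bearing C9 and the methylene carbon C2 on the chlorine-bearing C8. At the transition state the reacting atoms form a ring of six atoms, on the exo path, with the diene s-cis.

The product is `CC(=O)[C@@H]1CC(Br)=CC[C@H]1Cl`, labelled `CC(=O)[C@@H:9]1[CH2:4][C:7](Br)=[CH:3][CH2:2][C@H:8]1Cl`. Its six-membered carbon ring runs C9, C4, C7, C3, C2, C8. The bromine stays on C7, now one of the two alkene carbons of the ring, with C3 as the other. C4 and C2 are now ring methylene groups. The acetyl group stays on C9 and the chlorine on C8, so these two groups stand on neighbouring ring carbons, each a stereocentre. C4 lies between C9 and C7, which leaves one ring carbon between the acetyl-bearing and the bromine-bearing positions.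

For this reaction's class there is a card, counted over 50 reactions that we computed ourselves; as drawn, each is a Diels-Alder reaction, and each has a path that joins its two ends; all of them are computed here along the path that puts the dienophile's carbonyl, cyano or nitro group exo (away from the diene's inner carbons) and places the carbon that bears it 1,3 to the diene's substituted carbon on the new ring, and pair a 2-substituted open-chain diene with an (E)-1,2-disubstituted alkene. The level is ωB97M-V/def2-TZVP//B3LYP-D3(BJ)/def2-SVP in the gas phase, the energies are electronic, and a barrier counts from the separated molecules. The card's median barrier is 19.4 kcal/mol, and eight of ten of its barriers lie between 16.4 kcal/mol and 24.2 kcal/mol. How far such an estimate carries, the members show: left out in turn and given the median of the others, they are missed by 2.6 kcal/mol on the mean; for 54% of them the estimate lies within two kcal/mol. The card's estimate for this reaction, made without it, comes to 19.4 kcal/mol. Its calculated barrier is 17.9 kcal/mol. Among the card's barriers this one lies inside the span that holds eight of ten. The estimate came out 1.5 kcal/mol too high, a miss smaller than the card's mean error of 2.6 kcal/mol. At the saddle point, C2-C8: between 2.07 Å and 2.18 Å in eight of ten of the card's reactions, 2.13 Å by the card's estimate, 2.13 Å in the calculation; C4-C9: between 2.26 Å and 2.47 Å in eight of ten of the card's reactions, 2.38 Å by the card's estimate, 2.39 Å in the calculation. By how far its bonds have changed, this is an early transition state.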